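`CC[N:1]1[CH2:9][CH2:8][C:4]1=O>>CC[N:1]=[C:4]=O.[CH2:9]=[CH2:8]`

`N#CC[N:1]1[CH2:9][CH2:8][C:4]1=O>>N#CC[N:1]=[C:4]=O.[CH2:9]=[CH2:8]`

Read from left to right, both reactions drawn here are of one class: each is a [2+2] cycloreversion of a beta-lactam to an alkene and an isocyanate.

The ring and what happens to it stay the same in the ethyl member and the cyanomethyl member. Each starting material is a beta-lactam, a four-membered cyclic amide. Going round the ring, N1 is joined to C9, C9 to C8, C8 to C4, and C4, the carbonyl carbon, closes back onto N1. Two ring bonds break, C8-C4 and C9-N1, and no bond forms between atoms that were unbonded. C8-C9 rises to a double bond, and N1-C4 rises to a double bond. C8 and C9 leave as ethene; N1 and C4 stay joined as the isocyanate, with the carbonyl oxygen still on C4. The one changed group sits directly on N1, outside the ring, on an atom that loses a bond: the ethyl member has an ethyl group there, and the cyanomethyl member has a methylene carrying a cyano group.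

No structure is optimised anew for either level: the geometries are those of B3LYP-D3(BJ)/def2-SVP; two barriers that lie 1.0 kcal/mol or less apart count as too close to call; the barriers are given in electronic energy, in the gas phase; the two barriers have the same kind of zero: the reactant at its lowest located minimum. At M06-2X/def2-TZVP one finds a barrier of 60.7 kcal/mol for the ethyl member and of 58.6 kcal/mol for the cyanomethyl member; the gap is 2.1 kcal/mol, and the lower barrier is the cyanomethyl member's. The ethyl member comes to a barrier of 60.5 kcal/mol at ωB97M-V/def2-TZVP, the cyanomethyl member to one of 58.4 kcal/mol, a gap of 2.1 kcal/mol with the cyanomethyl member as the lower. Set against M06-2X/def2-TZVP, ωB97M-V/def2-TZVP moves the ethyl member's barrier by -0.2 kcal/mol and the cyanomethyl member's by -0.2 kcal/mol; the gap, the cyanomethyl member's barrier less the ethyl member's, stays at -2.1 kcal/mol: unchanged to the tenth. Across 41 counted pairs of 32 reactions in this class, by size, the median move is 0.2 kcal/mol for a barrier and 0.1 kcal/mol for a gap, and eight gaps of ten move by 0.3 kcal/mol or less; of the 11 pairs with a called gap at M06-2X/def2-TZVP the order is the same at ωB97M-V/def2-TZVP for 8, the other way round for none and too close to call for 3; this pair is one of those counted. If a further pair of this class is in question, the estimate of the gap at ωB97M-V/def2-TZVP is the gap at M06-2X/def2-TZVP, to within 0.3 kcal/mol in eight cases of ten; against a gap's 0.1 kcal/mol, a barrier's own median move is 0.2 kcal/mol: twice as much or more; the 0.3 kcal/mol comes from the spread of the gaps' moves and says nothing of the error of either level. Here the gap moves by 0.0 kcal/mol, which is within the allowance of 0.3 kcal/mol; the pair's order holds: the cyanomethyl member has the lower barrier at M06-2X/def2-TZVP and at ωB97M-V/def2-TZVP.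

How often such an estimate holds was counted on some computed cases of the class; for further cases it may hold less often.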